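`C[C:1](=O)[OH:9].C=[C:7]=[CH:5]C`

Bonds to make: C1-C5 forms and O9-C7 forms. Bond to break: C1-O9 breaks. I write that down and commit to it.

Now the molecules. The acid is `C[C:1](=O)[OH:9]`. C1 is its carbonyl carbon and O9 its hydroxyl oxygen. The allene is `C=[C:7]=[CH:5]C`. C7 is the central carbon, and C5 is the neighbour that bears the methyl group. The product is `C=[C:7]([OH:9])[CH:5](C)[C:1](C)=O`. There the acetyl group sits on C5 and the hydroxyl group sits on C7. C5-C7 drops to a single bond. The other double bond of the allene stays as drawn.

I trace the atoms that react: C1, C5, C7, O9. At the saddle point they form a ring of four atoms. The hydroxyl group goes across with its hydrogen still on O9.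

The saddle point and the minima on both sides were optimised at B3LYP-D3(BJ)/def2-SVP. The other levels are single points on those structures.

What is open? How high is the barrier? What does the dispersion term do to it? What does the other level do to it?

I fix the convention before any energy: what follows is electronic energy at B3LYP-D3(BJ)/def2-SVP in the gas phase wherever nothing else is named, with each barrier counted from the separated molecules.

Shifts come before barriers. For the dispersion term the calculation finds that at B3LYP-D3(BJ)/def2-SVP, in electronic energy, the D3(BJ) dispersion term lowers the barrier, counted from the separated molecules, by 6.7 kcal/mol.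

Next level. Going from B3LYP-D3(BJ)/def2-SVP to M06-2X/def2-TZVP//B3LYP-D3(BJ)/def2-SVP, in electronic energy in the gas phase, raises the barrier, counted from the separated molecules, by 6.5 kcal/mol.

Now the barriers themselves, side by side: with the saddle point and the minima on both sides kept as optimised at B3LYP-D3(BJ)/def2-SVP, the barrier in electronic energy above the separated molecules in the gas phase comes to 53.1 kcal/mol at B3LYP-D3(BJ)/def2-SVP, 59.8 kcal/mol at B3LYP/def2-SVP and 59.6 kcal/mol at M06-2X/def2-TZVP.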